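`CC(=O)O/[CH:1]=[CH:2]/[CH2:7][SiH:4](C)C>>CC(=O)O[C@H:1]([CH:2]=[CH2:7])[SiH:4](C)C`

`CC(C)C/[CH:1]=[CH:2]/[CH2:7][SiH:4](C)C>>CC(C)C[C@H:1]([CH:2]=[CH2:7])[SiH:4](C)C`

The two reactions shown share their class: either one, taken from left to right as drawn, is a 1,3-silyl shift of an allylsilane.

The acetoxy member and the isobutyl member are built on one frame: a chain of the three carbons C1, C2 and C7, and a silicon atom, Si4, that carries two methyl groups and a hydrogen. On the left-hand side of each reaction stands an allylsilane, in which Si4 is bonded to the methylene carbon C7 and a double bond joins C1 and C2. On the right-hand side, Si4 is bonded to C1, a stereocentre as drawn, and C7 has become the terminal methylene end of a vinyl group. The same bonds change in both reactions. The Si4-C1 bond is new on the right-hand side, and the Si4-C7 bond is lost. C2-C1 drops to a single bond, and C7-C2 rises to a double bond. The one group that is changed stands on C1: the acetoxy member has an acetoxy group, attached through oxygen, and the isobutyl member has an isobutyl group, attached through its methylene carbon. On the left-hand side this group sits on a reacting atom, with C2 between it and C7. On the right-hand side it shares C1 with Si4.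

Which member has the lower, that is the more negative, reaction energy is said only for differences above 1.0 kcal/mol; the same structures, those optimised in the gas phase, are used in both media; the level B3LYP-D3(BJ)/def2-SVP and electronic energy are common to the four reaction energies; both reaction energies are defined alike: the difference between the reactant and the product, each at its lowest located minimum, with the left-hand side subtracted.

The acetoxy member's reaction energy in the gas phase amounts to 4.7 kcal/mol, the isobutyl member's to 3.2 kcal/mol: the isobutyl member is lower in reaction energy by 1.5 kcal/mol.

The acetoxy member has a reaction energy of 4.6 kcal/mol in a conductor-like polarizable continuum model of acetonitrile, the isobutyl member one of 3.2 kcal/mol: a difference of 1.4 kcal/mol, and the isobutyl member lies lower.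

The isobutyl member's reaction energy less the acetoxy member's equals the energy of an exchange on paper, in which the isobutyl member's reaction runs forwards and the acetoxy member's backwards.

The shifts from the gas phase to the conductor-like model of acetonitrile are -0.1 kcal/mol (the acetoxy member) and 0.0 kcal/mol (the isobutyl member); the difference was -1.5 kcal/mol and becomes -1.4 kcal/mol: a change of 0.1 kcal/mol.

In this class, where 253 pairs of 195 reactions are counted, by size, reaction energies shift by 0.1 kcal/mol in the median and differences change by 0.2 kcal/mol; eight in ten differences change by no more than 0.5 kcal/mol; 141 pairs can be ranked in the gas phase, and in the conductor-like model of acetonitrile the ranking is unchanged in 130, reversed in none and lost, as too close, in 11; this pair is one of the pairs counted for the class.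

If a further pair from the class is to be judged, the difference in the gas phase serves as the estimate in the conductor-like model of acetonitrile, to within 0.5 kcal/mol eight times out of ten; of the 141 ranked pairs the ranking survives in 130; in this class one reaction energy alone shifts no more than a difference changes: 0.1 kcal/mol against 0.2 kcal/mol in the median; the accuracy of the continuum model is not what these counts test.

This pair: a change of 0.1 kcal/mol in the difference, within the 0.5 kcal/mol that covers eight pairs in ten; the ranking is the same both times: the isobutyl member lies lower in the gas phase and in the conductor-like model of acetonitrile.

How often such an estimate holds was counted on some computed cases of the class; for further cases it may hold less often.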